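In `N/[CH:9]=[CH:2]\[CH:5](N)[NH2:4]>>N[CH:9]1[CH:2]([NH2:4])[CH:5]1N`, amino groups sit on or next to all three carbons of the chain. The bonds that change in this step: a carbon-carbon bond forms, a carbon-nitrogen bond forms, a carbon-nitrogen bond breaks and a carbon-carbon double bond becomes a single bond; the members of its class, steps that start from one molecule, drawn from two public data sets and recomputed here, share this pattern. The class takes in which changing bonds share an atom and leaves out all else in a structure; in size the members go up to 10 non-hydrogen atoms.

The reactant is an open chain of three carbons, C9, C2 and C5, each with one hydrogen. C9 and C2 are joined by the double bond. C9 carries one amino group with no label in the drawing. C5 carries two amino groups on the same carbon: the labelled nitrogen N4 and a second one with no label. C2 stands between them and is bonded to no nitrogen. C5 and C9, the two chain ends, are not bonded to each other in the reactant. In the step, C5-C9 forms and joins those ends. N4-C2 forms, which gives the middle carbon a nitrogen, and C5-N4 breaks, which takes that same nitrogen off the end carbon. C2-C9 drops to a single bond. At the saddle point the reacting atoms form a ring of four atoms. The product is a three-membered carbon ring with one amino group and one hydrogen on each ring carbon.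

The two barriers are taken from the minimum at the reactant end of the path; one level serves throughout, B3LYP-D3(BJ)/def2-SVP in the gas phase, for geometries and harmonic frequencies too; in this class one molecule passes through the saddle point. The zero-point energy is the vibrational energy left at absolute zero; the saddle point's share less the starting point's is added to the electronic barrier. This step's barrier is 67.4 kcal/mol in electronic energy and 64.1 kcal/mol with zero-point energy: a correction of -3.3 kcal/mol. The class is counted over 180 steps: their median correction is -2.0 kcal/mol, and four in five of them fall between -3.8 kcal/mol and -1.2 kcal/mol; the step told here lies inside that range. With only the electronic barrier of a further step in hand: take off 2.0 kcal/mol, keep 1.8 kcal/mol as margin; at least four of five counted steps lay inside. Checked on this step itself: 65.4 kcal/mol from the rule, 64.1 kcal/mol from the calculation, a distance of 1.3 kcal/mol, inside the margin.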